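`COC(=O)C[C:1]#[N+:6][S-:4].CC(=O)[C:2]#[CH:5]`

C1-C5 and S4-C2 are the two bonds to make, and with them a ring closes; nothing breaks outright, while C1-N6 and C5-C2, both drawn triple, end up as ring bonds, neither of them triple. Whole thing as drawn: `COC(=O)C[C:1]#[N+:6][S-:4].CC(=O)[C:2]#[CH:5]>>COC(=O)C[c:1]1[n:6][s:4][c:2](C(C)=O)[cH:5]1`.

Now the players, for my own later reference. One reactant is `COC(=O)C[C:1]#[N+:6][S-:4]`. Its working part is a chain of three atoms, C1, N6 and S4, with a formal plus charge on N6 and a formal minus charge on S4. S4 is the end of the chain and carries nothing else. At the other end, C1 carries a methylene group, and that methylene is joined to the carbonyl carbon of a methyl ester group. So the ester is one carbon removed from C1, not directly on it.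

The other reactant is `CC(=O)[C:2]#[CH:5]`, a small four-carbon ketone with its triple bond right next to the carbonyl group. C5 is the end carbon and carries one hydrogen. C2 is the substituted carbon, and the acetyl group is bonded directly to it through its carbonyl carbon.

The product is `COC(=O)C[c:1]1[cH:5][c:2](C(C)=O)[s:4][n:6]1`, an isothiazole: a five-membered ring of three carbons, one nitrogen and one sulfur, with the nitrogen and the sulfur adjacent. Going round the ring, the order is C1, N6, S4, C2, C5. The methylene with its ester stays on C1, which is now the ring carbon next to N6. The acetyl group stays on C2, now the ring carbon next to S4. C5 keeps its hydrogen and stands between C1 and C2. The formal charges on N6 and S4 are gone in the drawn product, and every atom of both reactants is still there.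

For this reaction's class there is a card, counted over 41 reactions that we computed ourselves; as drawn, each is a 1,3-dipolar cycloaddition of a nitrile sulfide to an alkyne, and each has a path that joins its two ends; all of them are computed here along the path that bonds the substituted carbon of the alkyne to the sulfur end of the dipole, and pair a nitrile sulfide with a terminal alkyne. Energies are electronic energies at ωB97M-V/def2-TZVP//B3LYP-D3(BJ)/def2-SVP in the gas phase; a barrier counts from the separated molecules. Eight of ten barriers of the card lie between 5.6 kcal/mol and 11.5 kcal/mol; the median is 8.4 kcal/mol. Tried on its own members, each left out in turn, the median of the others misses the calculated barrier by 1.9 kcal/mol on the mean; 44% of these estimates lie within two kcal/mol. Made without this reaction, the estimate is 8.5 kcal/mol. Calculated, the barrier is 6.4 kcal/mol. Against the card's middle eight tenths this barrier lies inside the span. The estimate missed by 2.1 kcal/mol, too high; that is about as large as the card's mean error of 1.9 kcal/mol. At the saddle point, C1-C5 measures 2.16 Å to 2.36 Å in eight of ten of the card's reactions, 2.24 Å by the card's estimate and 2.25 Å in the calculation; S4-C2 measures 2.71 Å to 3.32 Å in eight of ten of the card's reactions, 2.84 Å by the card's estimate and 2.91 Å in the calculation. The saddle point is early, judged by how far the bond changes have come.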